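`O=CC/[C:5]([CH2:7]C=O)=[O+:9]/[O-:3]>>O=CC/[C:5](=[CH:7]/C=O)[O:9][OH:3]`

`CC(=O)OCC/[C:5]([CH2:7]COC(C)=O)=[O+:9]/[O-:3]>>CC(=O)OCC/[C:5](=[CH:7]/COC(C)=O)[O:9][OH:3]`

The two reactions drawn here belong to one class: read from left to right, each is a 1,4-shift of a hydrogen from the syn alkyl group of a carbonyl oxide to its end oxygen.

The change between the two structures is the group on C7 and the matching group on the other arm of C5: a formyl group in the formyl member, an acetoxymethyl group in the acetoxymethyl member. The formyl group is bonded to C7 through its carbonyl carbon; the acetoxymethyl group is bonded to C7 through a methylene carbon that carries the oxygen of an acetate ester. In each reactant, C7 is a carbon bonded to the central carbon C5 and bearing the hydrogen H7, so the group stands directly on a reacting atom. Each reactant is a carbonyl oxide: C5 is double-bonded to O9, which has the formal positive charge, and O9 is bonded to the end oxygen O3, which has the formal negative charge. The second arm on C5 is a methylene carbon with the same group attached, and no bond of that arm is drawn as changing. In both reactions H7 passes from C7 to O3: H7-O3 forms and H7-C7 breaks. In the same step, C7-C5 rises to a double bond and C5-O9 drops to a single bond. Each product is a vinyl hydroperoxide without formal charges, in which C5 bears O9, O9 bears O3 and O3 bears the former H7, while C7 is an alkene carbon with one hydrogen and the group of its member.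

A gap is called only where it is larger than 1.0 kcal/mol; both members' barriers are counted from the reactant at its lowest located minimum; every barrier below is an electronic energy in the gas phase; one set of geometries, from B3LYP-D3(BJ)/def2-SVP, serves both levels.

The formyl member comes to a barrier of 14.6 kcal/mol at B3LYP-D3(BJ)/def2-SVP, the acetoxymethyl member to one of 17.3 kcal/mol: the formyl member has the lower one, by 2.7 kcal/mol.

At B3LYP-D3(BJ)/def2-TZVP, the formyl member has a barrier of 16.0 kcal/mol and the acetoxymethyl member one of 18.4 kcal/mol; the gap is 2.4 kcal/mol, and the lower barrier is the formyl member's.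

Going from B3LYP-D3(BJ)/def2-SVP to B3LYP-D3(BJ)/def2-TZVP, the barrier of the formyl member moves by +1.4 kcal/mol, that of the acetoxymethyl member by +1.1 kcal/mol; taken as the acetoxymethyl member's barrier less the formyl member's, the gap is +2.7 kcal/mol at B3LYP-D3(BJ)/def2-SVP and +2.4 kcal/mol at B3LYP-D3(BJ)/def2-TZVP, a move of 0.3 kcal/mol.

With 82 pairs of 38 reactions of this class counted, the median size of a barrier's move is 1.4 kcal/mol, that of a gap's move 0.4 kcal/mol; 0.9 kcal/mol or less holds for eight of ten gaps; 54 of the pairs have a gap that is called at B3LYP-D3(BJ)/def2-SVP: at B3LYP-D3(BJ)/def2-TZVP the order is kept in 51 of these, turned round in none and too close to call in 3; this pair is one of those counted.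

If a further pair of this class is in question, take the gap at B3LYP-D3(BJ)/def2-SVP as the estimate of the gap at B3LYP-D3(BJ)/def2-TZVP, usually to within 0.9 kcal/mol; a barrier by itself moves by 1.4 kcal/mol in the median, at least twice as far as a gap (0.4 kcal/mol); the 0.9 kcal/mol comes from the spread of the gaps' moves and holds nothing of the error of either level.

This pair's own move of the gap, 0.3 kcal/mol, lies within the 0.9 kcal/mol of eight in ten; and the order stands: the lower barrier is the formyl member's at B3LYP-D3(BJ)/def2-SVP and at B3LYP-D3(BJ)/def2-TZVP.

How often such an estimate holds was counted on some computed cases of the class; for further cases it may hold less often.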